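A: How high is the barrier in this step?

B: Take the drawing first. `[Pd+:6]<-1([CH2:1][CH2:3]c2ccc(-c3cc(nc(-c4cscc4)c3)-c3ccc(C)cc3)o2)<-[P:5](C(C)C)(CC[P:4]1(C(C)C)C(C)C)C(C)C>>[PdH+:6]<-1<-2(<-[CH:3](=[CH2:1]2)c2ccc(-c3cc(-c4ccsc4)nc(-c4ccc(cc4)C)c3)o2)<-[P:4](C(C)C)(C(C)C)CC[P:5]1(C(C)C)C(C)C`

A: The change drawn is a beta-hydride elimination at cationic palladium. On the metal I read C1, with C3 next along the chain. C3 carries a furan ring, and that ring leads out to a pyridine ring bearing a thiophene ring and a methylphenyl group.

B: The neural network potential OrbMol v2 provided both geometries and energies. Now the metal itself. At the start Pd6 holds bis(diisopropylphosphino)ethane. The system bears one positive charge overall, and the counterion was left out. At the start H3 and C3 are held by Pd6 in an agostic contact that is not drawn. In the drawing Pd6-H3 forms while C3-H3 breaks; C3 joins Pd6 as part of the bound alkene.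

A: Tell me the forecaster's reasoning.

B: The forecaster had the drawing, the kind of step and a note on the starting form, and no number. It judged the start already far along the path, a tight agostic cation with C3-H3 stretched and donating into the empty site on the metal. Little reorganisation remained, it reasoned: H3 only had to move fully onto Pd6 while C1 and C3 became a side-on double bond, with no ligand lost and no large rotation, and it looked for a small barrier. It weighed the electron-rich chelate with its small bite, which helped back-donation into the emerging alkene and steadied the hydride, against the cost of placing the hydride opposite a phosphorus and the isopropyl groups crowding the alkene. It counted the furan ring on C3 as a further help, conjugating with the forming double bond and easing any positive charge at C3, and it placed the end only a little above the start, with agostic donation lost but conjugation gained. It pictured a late saddle point, with Pd6-H3 almost a full hydride bond, a touch longer than its final length, and C3-H3 clearly broken.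

A: Now the calculation.

B: OrbMol v2 imitates ωB97M-V/def2-TZVPD, and a small network trained at this level on similar steps corrected the electronic energies. At the start C1 stands across Pd6 from P5, at the end the former H3 from P4; forms with the ligands rearranged were left out. The zero is the starting minimum, with gas-phase electronic energy. The step passes through a saddle point 6.9 kcal/mol above the start. The barrier is that of a single starting conformer. The guess of 4.5 kcal/mol for the barrier ended up 2.4 kcal/mol too low.

A: And the end of the step?

B: The end lies 3.2 kcal/mol above the start. On the end minus the start the forecaster offered 2.0 kcal/mol, which is 1.2 kcal/mol too low. Electronic energies include no zero-point energy, while a hydrogen moves in this step.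

A: What does the saddle point look like?

B: At the start C3-H3 is 1.18 Å, at the saddle point 1.70 Å. On C3-H3 in the transition state the forecaster named 1.48 Å, which is 0.22 Å too short. Pd6-H3 runs from 1.59 Å at the saddle point to 1.57 Å at the end. On Pd6-H3 in the transition structure the forecaster gave 1.62 Å, which is 0.03 Å too long. Pd6-C3 is 2.35 Å at the start and 2.27 Å in the transition state. Pd6-C1 comes to 2.14 Å in the transition structure, against 2.03 Å at the start and 2.29 Å at the end. At the saddle point C1-C3 reads 1.41 Å; it is 1.51 Å at the start and 1.36 Å at the end. At the transition state the angle C3-H3-Pd6 is 87°, at the end 69°.

A: And the phosphorus atoms?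

B: Pd6-P4 goes from 2.25 Å at the start to 2.33 Å at the saddle point and to 2.37 Å at the end. Pd6-P5 is 2.31 Å at the transition state, against 2.37 Å at the start and 2.25 Å at the end. The remaining steps of the cycle were not calculated.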